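`COc1ccc(/[CH:5]=[CH:2]/[O:4][CH2:3][C:8]#[CH:7])cc1>>COc1ccc([C@H:5]([CH:7]=[C:8]=[CH2:3])[CH:2]=[O:4])cc1`

`F/[CH:5]=[CH:2]/[O:4][CH2:3][C:8]#[CH:7]>>F[C@@H:5]([CH:7]=[C:8]=[CH2:3])[CH:2]=[O:4]`

The pair shown is made of two reactions of a single class: from left to right as drawn, a propargyl Claisen-type [3,3]-sigmatropic rearrangement to an allene each time.

Both reactions run through the same chain of six atoms, with the same labels. On the left-hand side of the 4-methoxyphenyl member and of the fluoro member stands an open chain: C5 is double-bonded to C2, C2 is bonded to O4, O4 to the methylene carbon C3, C3 to C8, and C8 is triple-bonded to the end carbon C7. On the right-hand side of each stands an aldehyde, with C2 as its carbon and O4 as its oxygen, and C5 now carries that aldehyde carbon and an allene through C7. The right-hand side has one bond that the left-hand side lacks, the new bond C5-C7, and O4-C3 is lost. C2-O4 rises to a double bond, and C3-C8 rises to a double bond as well. C5-C2 drops to a single bond. C8-C7, triple on the left, is double on the right. The one group changed is the substituent on C5: a 4-methoxyphenyl group in the 4-methoxyphenyl member, a fluorine atom in the fluoro member. On both sides it sits directly on C5, an atom whose bonds change.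

Structures are not part of the comparison: reactants and products are those of B3LYP-D3(BJ)/def2-SVP, and so are the harmonic frequencies; the four reaction energies are computed at B3LYP-D3(BJ)/def2-SVP for the gas phase; either member's reaction energy is a difference between the reactant and the product, each at its lowest located minimum: right-hand side less left-hand side; two reaction energies within 1.0 kcal/mol of each other are too close to call; otherwise the more negative one is named as the lower; each free energy is that of ideal gases at 1 atm and 298.15 K.

For the reaction energy in electronic energy the calculation returns -20.4 kcal/mol for the 4-methoxyphenyl member and -26.6 kcal/mol for the fluoro member: the fluoro member is lower in reaction energy by 6.2 kcal/mol.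

The 4-methoxyphenyl member has a reaction energy of -21.4 kcal/mol in free energy, the fluoro member one of -28.5 kcal/mol; the two differ by 7.1 kcal/mol, with the fluoro member the lower.

Run the fluoro member's reaction forwards and the 4-methoxyphenyl member's backwards, on paper: the energy of that exchange is the fluoro member's reaction energy less the 4-methoxyphenyl member's.

The shifts from electronic energy to free energy are -1.0 kcal/mol (the 4-methoxyphenyl member) and -1.9 kcal/mol (the fluoro member); the difference between the two changes by 0.9 kcal/mol, from -6.2 kcal/mol to -7.1 kcal/mol.

For 79 pairs from 54 reactions of the class, a reaction energy shifts by 1.2 kcal/mol in the median, a difference by 0.9 kcal/mol (sizes only); eight in ten differences change by 1.5 kcal/mol at most; ranking is possible in electronic energy for 69 pairs: in free energy the ranking comes out the same in 67, opposite in none, too close to call in 2; this pair was itself counted.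

For a pair of the class that was not counted, the difference in electronic energy is kept as the estimate in free energy, with 1.5 kcal/mol either way covering eight cases out of ten; in 67 of the 69 ranked pairs the lower member stays the same; one reaction energy alone shifts by 1.2 kcal/mol in the median, more than the 0.9 kcal/mol of a difference but short of double; what is measured is the change of the kind of energy, not the error of the harmonic treatment.

Carried over unchanged, this pair's difference would be off by 0.9 kcal/mol, within the 1.5 kcal/mol allowed; the fluoro member stays the lower member, in electronic energy and in free energy.

How often such an estimate holds was counted on some computed cases of the class; for further cases it may hold less often.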